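Look first at what you are given: `C=C[N:6]=[N+:9]=[N-:7].Fc1cccc([C:3]#[CH:5])c1>>C=C[n:6]1[n:9][n:7][c:3](-c2cccc(F)c2)[cH:5]1`. What sits on the reacting atoms? On the azide, N6 carries a vinyl group, and the chain runs from N6 through N9 to N7, the terminal nitrogen, which has nothing else attached. N9 bears the formal positive charge and N7 the formal negative one. On the alkyne, C3 carries a phenyl ring with a fluorine atom in the meta position, while C5 is the terminal carbon and carries only its hydrogen. As drawn, from left to right, this step is a 1,3-dipolar cycloaddition of an azide to an alkyne. What does the product look like? It is drawn with a five-membered ring of three nitrogens and two carbons. N6-C5 forms and N7-C3 forms. The vinyl group stays on N6, now a ring atom bonded to C5, and the aryl ring stays on C3, now bonded to N7.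

What you cannot read off the drawing is the height of the barrier. How high does it come out at the level that produced the structures? What do other levels give on those structures, and how far do they differ from it?

The saddle point and the minima on both sides were optimised at B3LYP-D3(BJ)/def2-SVP. Every other level you meet here is a single point on those structures. Here the level is B3LYP-D3(BJ)/def2-SVP in the gas phase, energies are told in electronic energy and a barrier is measured from the separated molecules, save where something else is named. The calculation gives the step a barrier that comes to 15.2 kcal/mol in electronic energy above the separated molecules at B3LYP-D3(BJ)/def2-SVP in the gas phase. And the two sides of the reaction? Between reactants and product, the computed figure is a reaction energy of -73.2 kcal/mol in electronic energy between the separate, relaxed molecules of the two sides at B3LYP-D3(BJ)/def2-SVP in the gas phase.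

Now hold the functional and turn to another basis set, B3LYP-D3(BJ)/def2-TZVP. What barrier do you get? These single points yield a barrier that comes to 19.0 kcal/mol in electronic energy above the separated molecules at B3LYP-D3(BJ)/def2-TZVP//B3LYP-D3(BJ)/def2-SVP in the gas phase. How far is that from the starting level? With B3LYP-D3(BJ)/def2-SVP as the reference, B3LYP-D3(BJ)/def2-TZVP//B3LYP-D3(BJ)/def2-SVP gives a barrier, counted from the separated molecules, that is 3.8 kcal/mol higher, in electronic energy in the gas phase. The reactants and product, taken at these single points, show a reaction energy of -65.6 kcal/mol in electronic energy between the separate, relaxed molecules of the two sides at B3LYP-D3(BJ)/def2-TZVP//B3LYP-D3(BJ)/def2-SVP in the gas phase.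

Last, change the functional and return to the basis set you began with. What do those single points yield for the barrier? In the calculation you get a barrier that comes to 19.6 kcal/mol in electronic energy above the separated molecules at ωB97X-D/def2-SVP//B3LYP-D3(BJ)/def2-SVP in the gas phase. And the two sides? Here the computed figure is a reaction energy of -79.5 kcal/mol in electronic energy between the separate, relaxed molecules of the two sides at ωB97X-D/def2-SVP//B3LYP-D3(BJ)/def2-SVP in the gas phase. How far does that barrier lie from the starting level? With B3LYP-D3(BJ)/def2-SVP as the reference, ωB97X-D/def2-SVP//B3LYP-D3(BJ)/def2-SVP gives a barrier, counted from the separated molecules, that is 4.4 kcal/mol higher, in electronic energy in the gas phase.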